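What the forecaster could see was a pair of drawings, the list of bonds that change and the question; what it could not see was any energy, any distance or any bond order. The reactant `[CH3:4][N:2]1CN1N` is a three-membered ring of two nitrogens and one carbon. One ring nitrogen carries an amino group, and the other, N2, carries the methyl carbon C4. In the products, `[H]/[C-:4]=[N+:2]1\CN1N` and `[H][H]`, C4 keeps a single hydrogen and its link to N2, drawn with a negative formal charge on C4 and a positive one on N2. C4-H4a breaks, C4-H4b breaks, and H4a-H4b forms. The reacting atoms C4, H4a and H4b make up a ring of three atoms at the saddle point.

The forecaster reasoned that a carbon left with two substituents could be rescued only by the lone pair on N2. It argued that trading two carbon-hydrogen bonds for one bond between the hydrogens should be costly in itself. The forecaster thought that a nitrogen tied into a small ring next to an amino group would donate weakly, so that the product should lie high in energy. From that height the forecaster inferred that the transition state would be late. The new bond between H4a and H4b was expected to be close to its final length, and C4-H4a was expected to be strongly stretched. The barrier, the forecaster concluded, should exceed that of a simple amine.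

Geometry comes before energy. The optimised saddle point, which carries a single imaginary frequency of 934i cm-1, has an H4a-H4b distance of 0.92 Å at the transition state, against an H4a-H4b distance of 0.76 Å at the product end of the path. On this distance, the blind forecast of 0.95 Å for H4a-H4b at the transition state came out 0.03 Å too long, which counts as a hit. The bond from C4 to H4a starts with a C4-H4a distance of 1.10 Å at the reactant end of the path, and the saddle point shows a C4-H4a distance of 1.32 Å at the transition state. The forecast of 1.55 Å for C4-H4a came out 0.23 Å too long. The two bonds from C4 to the departing hydrogens can be set side by side: C4-H4a at the transition state, 1.32 Å, is shorter than C4-H4b, 1.82 Å.

How far each bond has come is a matter of bond orders, and here bond orders are Wiberg bond orders in the IAO basis and charges are IAO charges, at B3LYP-D3(BJ)/def2-SVP. By that count H4a-H4b has covered 47% of the way to its product bond order at the transition state, and C4-H4a has covered 48% of the way to its product bond order. For the remaining bond, C4-H4b has covered 57% of the way to its product bond order. Over the set, the three forming and breaking bonds have made 51% of their change in bond order on average, and the calculation assigns a synchronicity of 0.94 at the transition state. The link to nitrogen reaches a bond order of 1.41 for C4-N2 at the transition state. As for the course of the path, along the path the bonds change in one stage. Regarding the position of the saddle point, the blind forecast that the transition state would be late does not hold: this is a central transition state.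

Last comes the energy, under one convention: unless something else is named, an energy here is an electronic energy at ωB97M-V/def2-TZVP on geometries from B3LYP-D3(BJ)/def2-SVP in the gas phase, and a barrier is counted from the minimum at the reactant end of the path. The two ends of the path are separated by a 72.1 kcal/mol reaction energy in electronic energy between the minima at the two ends of the path at ωB97M-V/def2-TZVP//B3LYP-D3(BJ)/def2-SVP in the gas phase. Across the three functionals, the barrier in electronic energy above the minimum at the reactant end of the path in the gas phase, always with the saddle point and the minima on both sides as optimised at B3LYP-D3(BJ)/def2-SVP, comes to 86.6 kcal/mol at B3LYP-D3(BJ)/def2-SVP, 93.5 kcal/mol at M06-2X/def2-TZVP and 91.9 kcal/mol at ωB97M-V/def2-TZVP. For the height of the saddle point, the blind forecast of 88.0 kcal/mol for the barrier in electronic energy above the minimum at the reactant end of the path at ωB97M-V/def2-TZVP//B3LYP-D3(BJ)/def2-SVP in the gas phase came out 3.9 kcal/mol too low.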